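`Fc1ccccc1[C:1]#[N+:5][S-:3].C[C:4]#[C:2]Br`

One group separates the two reactions: the aryl group on C1 is 2-fluorophenyl in `Fc1ccccc1[C:1]#[N+:5][S-:3]` and pentafluorophenyl in `Fc1c(F)c(F)c([C:1]#[N+:5][S-:3])c(F)c1F`, with one fluorine atom on the ring of the 2-fluorophenyl group and five on the ring of the pentafluorophenyl group. In both molecules C1 is triple-bonded to N5 and N5 carries S3, with a formal positive charge on N5 and a formal negative charge on S3. The partner in both reactions is `C[C:4]#[C:2]Br`, whose C2 bears bromine and whose C4 bears a methyl group. The 2-fluorophenyl member reacts as `Fc1ccccc1[C:1]#[N+:5][S-:3].C[C:4]#[C:2]Br>>C[c:4]1[s:3][n:5][c:1](-c2ccccc2F)[c:2]1Br`: C1-C2 forms and S3-C4 forms in the same step. The product is a five-membered ring. The varied group stands directly on C1, a reacting atom that gains a bond. What does this change do to the barrier? What does it do to the new bond at C1 and to S3-C4 at the transition state? Where does each reaction end?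

What follows is electronic energy at ωB97M-V/def2-TZVP on geometries from B3LYP-D3(BJ)/def2-SVP in the gas phase wherever nothing else is named, with each barrier counted from the separated molecules. Across the pair, from the 2-fluorophenyl member to the pentafluorophenyl member the barrier in electronic energy above the separated molecules at ωB97M-V/def2-TZVP//B3LYP-D3(BJ)/def2-SVP in the gas phase goes down by 1.5 kcal/mol, from 12.2 kcal/mol to 10.7 kcal/mol.

Now the transition states. The bond orders are of Wiberg's kind, in the IAO basis and the charges are IAO charges, at B3LYP-D3(BJ)/def2-SVP. On the reaction path, the transition state is early in both members. C1 carries the varied group, and C1-C2 is the bond to look at next. How far has it come beside S3-C4 in each member? In the computed saddle points, S3-C4 and C1-C2 are about equally far along at the transition state of the 2-fluorophenyl member, and at the transition state of the pentafluorophenyl member, S3-C4 and C1-C2 are about equally far along. Side by side, the two members are about the same in the share of its change in bond order that C1-C2 has made, the share of its change in bond order that S3-C4 has made, the charge on C1, the charge on C2 and the charge on C4, all at the transition state. What charge sits on S3, drawn with a formal negative charge in both reactants? The saddle points carry a charge of 0.03 e on S3 at the transition state of the 2-fluorophenyl member and a charge of 0.05 e on S3 at the transition state of the pentafluorophenyl member.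

For the end of the step, the reaction energy in electronic energy between the separate, relaxed molecules of the two sides at ωB97M-V/def2-TZVP//B3LYP-D3(BJ)/def2-SVP in the gas phase for the 2-fluorophenyl member, -89.9 kcal/mol, is higher than that for the pentafluorophenyl member, -93.4 kcal/mol. Back at the barrier, the barrier in electronic energy above the separated molecules at B3LYP-D3(BJ)/def2-SVP in the gas phase for the 2-fluorophenyl member, 8.8 kcal/mol, is higher than that for the pentafluorophenyl member, 7.6 kcal/mol.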